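Let us put the two reactants side by side on the board, `C/[CH:4]=[C:3](\C)[N:2](C)[C:7](N)=O` and `C/[CH:4]=[C:3](\C)[N:2](C)[C:7](=O)O`, and read what is drawn. In both, N2 bears a methyl group, the alkene carbon C3 and the carbonyl carbon C7. C3 bears a methyl group and is double-bonded to C4, and C4 bears a methyl group and a hydrogen. In the products, `C[CH:4]([C:7](N)=O)/[C:3](C)=[N:2]/C` and `C[CH:4]([C:7](=O)O)/[C:3](C)=[N:2]/C`, the carbonyl carbon sits on C4. So C7-C4 forms and N2-C7 breaks. N2-C3 rises to a double bond, and C3-C4 drops to a single bond. The four reacting atoms N2, C3, C4 and C7 make up a ring of four atoms at the transition state.

What do we change? Only the second group on C7: an amino group in one member, a hydroxy group in the other. That group sits directly on a reacting atom, the one carbon that gives up one bond and takes on another.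

What would one say from the structures alone? The forecaster reasoned that an amino group on C7 would feed the carbonyl group alongside N2 and, mistakenly, that it would reinforce N2-C7 in the reactant; in fact the amino group competes with N2 as a donor and lessens the double-bond character of that bond. It reasoned that a hydroxy group would donate less and pull more through the sigma frame, so that C7 should accept the attack of C4 more readily. The forecaster pictured the carbonyl pi system as disrupted at the transition state, so that donation from the group on C7 should count for less there than in the reactant. The amino member would then give up more reactant stabilisation, and the forecaster concluded that the hydroxy member should have the lower barrier. It expected a moderate gap, since N2 was thought to donate in both members anyway.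

Now we need energies, and we fix the convention: barriers are counted from the reactant as the data set optimised it on its own; unless something else is named they are given in electronic energy, in the gas phase, at B3LYP-D3/TZVP. The energies are the RGD1 data set's own, at B3LYP-D3/TZVP; the set assigned each saddle point to its reaction with a trained classifier and reports no path followed from any of them at a DFT level; bond orders and charges are ours, at B3LYP-D3(BJ)/def2-SVP on the data set's geometries.

For the pair, the calculation gives that the barrier in electronic energy at B3LYP-D3/TZVP in the gas phase (above the reactant as the data set optimised it on its own) of the hydroxy member lies 4.9 kcal/mol below that of the amino member. On which member comes out below: the blind forecast that the hydroxy member would have the lower barrier holds: the barrier in electronic energy at B3LYP-D3/TZVP in the gas phase (above the reactant as the data set optimised it on its own) for the hydroxy member, 50.3 kcal/mol, is lower than that for the amino member, 55.2 kcal/mol. On the size of the gap: the blind forecast of 3.0 kcal/mol for the gap by which the hydroxy member would lie below the other, both barriers taken in electronic energy at B3LYP-D3/TZVP in the gas phase (above the reactant as the data set optimised it on its own), came out 1.9 kcal/mol too small, which counts as a hit.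

Next we look at the two saddle points, and for that we need a yardstick: by bond order is meant the Wiberg bond order in the IAO basis, at B3LYP-D3(BJ)/def2-SVP on the data set's geometries. The changed group stands on C7, and both bonds that form or break involve C7. Setting the members side by side, the calculation gives that the two members are about the same in the mean share of their change in bond order that the two forming and breaking bonds have made, the share of its change in bond order that C7-C4 has made, the share of its change in bond order that N2-C7 has made and the synchronicity, all at the transition state. For the hydroxy member on its own, at the transition state of the hydroxy member, C7-C4 is further along than N2-C7.

That leaves the product side of the step, where the calculation gives that the reaction energy in electronic energy at B3LYP-D3/TZVP in the gas phase (between the molecules of the two sides, each as the data set optimised it on its own) for the hydroxy member, 2.8 kcal/mol, is higher than that for the amino member, -0.4 kcal/mol.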